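`c1cc([C:10]2=[CH:7][C:5](=[O:4])[C:6](=[O:8])[O:1]2)ccc1C1OCCO1`

I start with what is drawn. The reactant has a five-membered ring with two adjacent carbonyl groups. C6 carries O8 and sits between O1 and C5. C5 carries O4 and is joined to C7. C10 carries an aryl ring, and that aryl ring bears a cyclic acetal at its para position. I write the step out: `c1cc([C:10]2=[CH:7][C:5](=[O:4])[C:6](=[O:8])[O:1]2)ccc1C1OCCO1>>c1cc([C:10]([CH:7]=[C:5]=[O:4])=[O:1])ccc1C1OCCO1.[C-:6]#[O+:8]`. The step drawn here, read from left to right, is a loss of carbon monoxide from a furan-2,3-dione to an alpha-oxoketene. I read the bonds off the drawing. O1-C6 breaks, and C6-C5 breaks in the same step. C6 leaves with O8, and C6-O8 rises to a triple bond. O1-C10 rises to a double bond. C7-C10 drops to a single bond. C5-C7 rises to a double bond.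

What should this cost? The forecaster pictured one concerted motion of the two breaking bonds. The forecaster judged C6-C5 to be a weak bond. It reasoned that the unfolding ring would gain conjugation as C6 left. It expected that gain to lower the energy of the transition state. For the overall energy, the forecaster reasoned that carbon monoxide was very stable and that the ring was electron-poor. The ketene product would be reactive, so the step should be uphill in electronic energy.

I fix my conventions before any number: unless something else is named, an energy here is an electronic energy at ωB97M-V/def2-TZVP on geometries from B3LYP-D3(BJ)/def2-SVP in the gas phase, and a barrier is counted from the reactant at its lowest located minimum. I begin with the bare electronic climb. The calculation gives a barrier of 28.4 kcal/mol in electronic energy above the reactant at its lowest located minimum at ωB97M-V/def2-TZVP//B3LYP-D3(BJ)/def2-SVP in the gas phase. On the height of the climb, the blind forecast of 33.0 kcal/mol for the barrier in electronic energy above the reactant at its lowest located minimum at ωB97M-V/def2-TZVP//B3LYP-D3(BJ)/def2-SVP in the gas phase lies 4.6 kcal/mol over the calculated value.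

I move along the kinds of energy one at a time. The zero-point correction comes first, and it brings a barrier of 25.6 kcal/mol in electronic energy with zero-point energy above the reactant at its lowest located minimum at ωB97M-V/def2-TZVP//B3LYP-D3(BJ)/def2-SVP in the gas phase. Enthalpy is my next stop, where I find a barrier of 26.3 kcal/mol in enthalpy above the reactant at its lowest located minimum at ωB97M-V/def2-TZVP//B3LYP-D3(BJ)/def2-SVP in the gas phase.

The free energy of activation is the difference in free energy between the saddle point and the reactant. In its plain harmonic form, I get a barrier of 24.2 kcal/mol in free energy (harmonic, 1 atm) above the reactant at its lowest located minimum at ωB97M-V/def2-TZVP//B3LYP-D3(BJ)/def2-SVP in the gas phase. The Grimme treatment of the low modes comes next, and I note a barrier of 24.6 kcal/mol in free energy (low modes after Grimme, 1 atm) above the reactant at its lowest located minimum at ωB97M-V/def2-TZVP//B3LYP-D3(BJ)/def2-SVP in the gas phase. I change the standard state on the harmonic number, which leaves me with a barrier of 24.2 kcal/mol in free energy (harmonic, 1 M) above the reactant at its lowest located minimum at ωB97M-V/def2-TZVP//B3LYP-D3(BJ)/def2-SVP in the gas phase. The same change on the Grimme number brings a barrier of 24.6 kcal/mol in free energy (low modes after Grimme, 1 M) above the reactant at its lowest located minimum at ωB97M-V/def2-TZVP//B3LYP-D3(BJ)/def2-SVP in the gas phase.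

Now the zero of the count. The path has a minimum of its own at the reactant end. From that point I read a barrier of 28.4 kcal/mol in electronic energy above the minimum at the reactant end of the path at ωB97M-V/def2-TZVP//B3LYP-D3(BJ)/def2-SVP in the gas phase.

Where does the step lead? The smaller level gives a reaction energy in electronic energy between the minima at the two ends of the path at B3LYP-D3(BJ)/def2-SVP in the gas phase that comes to 19.4 kcal/mol. The path ends with a reaction energy in electronic energy between the minima at the two ends of the path at ωB97M-V/def2-TZVP//B3LYP-D3(BJ)/def2-SVP in the gas phase that comes to 12.6 kcal/mol. The separated products show a reaction energy in electronic energy between the separate, relaxed molecules of the two sides at ωB97M-V/def2-TZVP//B3LYP-D3(BJ)/def2-SVP in the gas phase that comes to 14.5 kcal/mol. The blind forecast of 8.0 kcal/mol for the reaction energy in electronic energy between the separate, relaxed molecules of the two sides at ωB97M-V/def2-TZVP//B3LYP-D3(BJ)/def2-SVP in the gas phase lies 6.5 kcal/mol under the calculated value.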